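`COC(=O)c1ccc([C:8]#[C:3][CH2:5][O:1][S:6]C)cc1`

This case begins with a short chain of reacting atoms. In every member, a sulfur atom S6 bearing a methyl group is bound to O1, O1 sits on the methylene carbon C5, C5 is joined to the alkyne carbon C3, and C3 is triply bonded to C8, which bears the group that varies. The 4-(methoxycarbonyl)phenyl member serves as the example: `COC(=O)c1ccc(C#CCOSC)cc1` goes over to `C=C=C(c1ccc(C(=O)OC)cc1)[S@@](C)=O`, and with labels the step is `COC(=O)c1ccc([C:8]#[C:3][CH2:5][O:1][S:6]C)cc1>>COC(=O)c1ccc([C:8](=[C:3]=[CH2:5])[S@@:6](C)=[O:1])cc1`.

All seven members share these changes. C8-S6 forms and C5-O1 breaks, and the reacting atoms C8, C3, C5, O1 and S6 form a ring of five atoms at the transition state. C3-C5 rises to a double bond, and O1-S6 rises to a double bond. The triple bond between C8 and C3 in the reactant is drawn as a double bond in the product, where C8, C3 and C5 make up a chain of two adjacent double bonds. Sulfur ends up bonded to C8, its methyl group and O1.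

What differs stands on one atom. The varied group sits on C8, the carbon that takes up the new bond to S6, while C5, O1 and S6 carry the same substituents throughout. Six of the groups are aryl groups, joined directly to C8 through a ring carbon. Four of these have one substituent para to that ring carbon: the ester group in `COC(=O)c1ccc([C:8]#[C:3][CH2:5][O:1][S:6]C)cc1`, the acetyl group in `C[S:6][O:1][CH2:5][C:3]#[C:8]c1ccc(C(C)=O)cc1`, the dimethylamino group in `C[S:6][O:1][CH2:5][C:3]#[C:8]c1ccc(N(C)C)cc1` and the trifluoromethyl group in `C[S:6][O:1][CH2:5][C:3]#[C:8]c1ccc(C(F)(F)F)cc1`. In the 2-chlorophenyl member, `C[S:6][O:1][CH2:5][C:3]#[C:8]c1ccccc1Cl`, a chlorine atom stands on the ring carbon next to the one attached to C8. In the pentafluorophenyl member, `C[S:6][O:1][CH2:5][C:3]#[C:8]c1c(F)c(F)c(F)c(F)c1F`, all five remaining ring positions bear fluorine. The cyanomethyl member, `C[S:6][O:1][CH2:5][C:3]#[C:8]CC#N`, stands apart as drawn: a methylene carbon lies between C8 and the cyano group, and the group has no ring.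

Three matters remain open at this stage. How high is the barrier for each member? How far has the bond change come at the saddle point? And which quantity changes from member to member along with the barrier?

Unless something else is named, an energy here is an electronic energy at ωB97M-V/def2-TZVP on geometries from B3LYP-D3(BJ)/def2-SVP in the gas phase, and a barrier is counted from the minimum at the reactant end of the path. Across the seven groups on C8, the calculation arranges the members in rising order of the barrier in electronic energy above the minimum at the reactant end of the path at ωB97M-V/def2-TZVP//B3LYP-D3(BJ)/def2-SVP in the gas phase: the cyanomethyl member, 18.5 kcal/mol; the 4-acetylphenyl member, 21.6 kcal/mol, and the 4-(trifluoromethyl)phenyl member, 21.7 kcal/mol, and the 4-(methoxycarbonyl)phenyl member, 22.1 kcal/mol, about the same; the pentafluorophenyl member, 23.7 kcal/mol, and the 2-chlorophenyl member, 23.8 kcal/mol, and the 4-(dimethylamino)phenyl member, 23.8 kcal/mol, about the same. This series spans a range of 5.3 kcal/mol between the lowest and the highest value of the barrier in electronic energy above the minimum at the reactant end of the path at ωB97M-V/def2-TZVP//B3LYP-D3(BJ)/def2-SVP in the gas phase in the series.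

How far have the bonds come at that point? Bond orders are Wiberg bond orders in the IAO basis, at B3LYP-D3(BJ)/def2-SVP. On that measure, the transition state is central in all seven members. Two members receive a statement of their own: C8-S6 and C5-O1 are about equally far along at the transition state of the 4-(methoxycarbonyl)phenyl member, and C8-S6 and C5-O1 are about equally far along at the transition state of the pentafluorophenyl member.

The next quantity compares the two ends of the path. In rising order of the reaction energy in electronic energy between the minima at the two ends of the path at ωB97M-V/def2-TZVP//B3LYP-D3(BJ)/def2-SVP in the gas phase: the cyanomethyl member, -4.1 kcal/mol; the 4-(trifluoromethyl)phenyl member, -1.9 kcal/mol, and the 4-acetylphenyl member, -1.9 kcal/mol, and the 4-(methoxycarbonyl)phenyl member, -1.8 kcal/mol, and the 2-chlorophenyl member, -1.3 kcal/mol, and the 4-(dimethylamino)phenyl member, -0.9 kcal/mol, about the same; the pentafluorophenyl member, 0.2 kcal/mol. Does the reaction energy go along with the barrier here? Among the seven members, in every pair that differs in both, the lower barrier in electronic energy above the minimum at the reactant end of the path at ωB97M-V/def2-TZVP//B3LYP-D3(BJ)/def2-SVP in the gas phase goes with the lower reaction energy between the minima at the two ends of the path; in six further pairs the barrier differs though the reaction energy does not. The next quantity is a pair of distances at the transition state, C8-S6 for the bond that forms and C5-O1 for the bond that breaks.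

Among the four aryl groups with a para substituent, the optimised structures have C8-S6 at 2.29 Å and C5-O1 at 1.88 Å at the transition state of the 4-(methoxycarbonyl)phenyl member, and C8-S6 at 2.27 Å and C5-O1 at 1.87 Å at the transition state of the 4-acetylphenyl member. The other two of these four have C8-S6 at 2.35 Å and C5-O1 at 1.97 Å at the transition state of the 4-(dimethylamino)phenyl member, and C8-S6 at 2.27 Å and C5-O1 at 1.87 Å at the transition state of the 4-(trifluoromethyl)phenyl member. The two halogenated aryl groups come with C8-S6 at 2.37 Å and C5-O1 at 2.03 Å at the transition state of the 2-chlorophenyl member, and C8-S6 at 2.32 Å and C5-O1 at 1.88 Å at the transition state of the pentafluorophenyl member. The remaining group on C8 comes with C8-S6 at 2.19 Å and C5-O1 at 1.84 Å at the transition state of the cyanomethyl member. Does the C8-S6 distance at the transition state go along with the barrier here?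

Among the seven members, in every pair that differs in both, the lower barrier in electronic energy above the minimum at the reactant end of the path at ωB97M-V/def2-TZVP//B3LYP-D3(BJ)/def2-SVP in the gas phase goes with the shorter C8-S6 distance at the transition state; in one further pair the barrier differs though that distance does not.

And the C5-O1 distance at the transition state?

Among the seven members, in every pair that differs in both, the lower barrier in electronic energy above the minimum at the reactant end of the path at ωB97M-V/def2-TZVP//B3LYP-D3(BJ)/def2-SVP in the gas phase goes with the shorter C5-O1 distance at the transition state; in five further pairs the barrier differs though that distance does not.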